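Look at the reaction as drawn, `Cl[C:1]#[CH:9].C[S:3][OH:2]>>C[S@@:3](/[CH:9]=[CH:1]/Cl)=[O:2]`: C1-H2 and C9-S3 have to form, and O2-H2 has to break.
The step drawn here, read from left to right, is a syn addition of a sulfenic acid to an alkyne over five centres, giving the vinyl sulfoxide.
Partner A is `[CH:9]#[C:1]Cl`, which bears C1 and C9, and partner B is `C[S:3][OH:2]`, which bears O2, S3 and H2.

Now see what sits on the reacting atoms. Chlorine stands on C1, hydrogen on C9 and a methyl group on S3. So H2 has to travel from O2 to the carbon that bears chlorine, while S3 attaches to the other end of the triple bond. In the product, C1 and C9 are joined by a double bond, C1 carries chlorine and the former H2, and O2 is doubly bound to S3. Does the hydrogen leave O2 and arrive at C1 in one movement?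

Take the geometry. You begin with O2-H2 measuring 0.97 Å at the reactant end of the path. The optimised saddle point has 1.56 Å for C1-H2 and 2.39 Å for C9-S3 and 1.09 Å for O2-H2 at the transition state. What moves there? The calculation finds a single imaginary frequency of 412i cm-1, and of the stretching of the three forming and breaking bonds in the imaginary mode, C1-H2 makes up 67%.

A word on the scale: the bond orders are of Wiberg's kind, in the IAO basis and the charges are IAO charges, at B3LYP-D3(BJ)/def2-SVP. How far has each bond come? C1-H2 has made 28% of its change in bond order at the transition state, and O2-H2 has made 28% of its change in bond order. C1-H2 and O2-H2 are about equally far along at the transition state, and along the path O2-H2 and C1-H2 change together. C9-S3 has made 43% of its change in bond order at the transition state. And the triple bond between C1 and C9? There you find a bond order of 2.36 for C1-C9. On average the three forming and breaking bonds stand at 33% of their change in bond order, and this is an early transition state. Along the path the bonds change in one stage.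

Now to energies. Here the level is ωB97M-V/def2-TZVP//B3LYP-D3(BJ)/def2-SVP in the gas phase, energies are told in electronic energy and a barrier is measured from the complex of the two partners, save where something else is named. Which frontier pairing lies closer? The gap from the HOMO of partner B to the LUMO of partner A at B3LYP-D3(BJ)/def2-SVP, 7.0 eV, is smaller than the gap from the HOMO of partner A to the LUMO of partner B at B3LYP-D3(BJ)/def2-SVP, 7.5 eV. What does it cost to bend each partner into shape? The electronic distortion energy of partner B at B3LYP-D3(BJ)/def2-SVP in the gas phase, 10.6 kcal/mol, is smaller than that of partner A, 19.5 kcal/mol. Against that stands an electronic interaction energy of -22.0 kcal/mol between the two distorted partners at the transition state at B3LYP-D3(BJ)/def2-SVP in the gas phase.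

How high is the barrier, then? The climb comes out as a barrier of 18.4 kcal/mol at ωB97M-V/def2-TZVP//B3LYP-D3(BJ)/def2-SVP in the gas phase, in electronic energy, above the complex of the two partners. And where does the step end? It closes with a reaction energy of -33.3 kcal/mol at ωB97M-V/def2-TZVP//B3LYP-D3(BJ)/def2-SVP in the gas phase, in electronic energy, between the minima at the two ends of the path.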